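A: Take the bonds made and broken in `O=[C:7]1[CH:4]=[C:8](c2ccncc2)[C@@H:9]1F>>O=[C:7]=[CH:4]/[C:8](c1ccncc1)=[CH:9]\F`. C7-C9 breaks, and as drawn no new bond forms. C7-C4 rises to a double bond, C8-C9 rises to a double bond, and C4-C8 drops to a single bond. C9 carries the fluorine, C7 the carbonyl oxygen and C8 the pyridine ring. The four-membered ring of the reactant opens.

B: So what do we call this step?

A: As drawn, from left to right, this step is an electrocyclic ring opening of a cyclobutenone to a vinylketene.

B: Then the questions. How high is the barrier? Is it one number or several for the same saddle point? Which kind of energy is meant, and from which starting point is it counted?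

A: Take a reference before any value. Energies are given in electronic energy at ωB97M-V/def2-TZVP//B3LYP-D3(BJ)/def2-SVP in the gas phase, unless something else is named, and a barrier is counted from the reactant at its lowest located minimum. The calculation gives the step a barrier in electronic energy above the reactant at its lowest located minimum at ωB97M-V/def2-TZVP//B3LYP-D3(BJ)/def2-SVP in the gas phase that comes to 36.9 kcal/mol.

B: That is the bare electronic energy. What happens when zero-point energy enters?

A: The step then has a barrier in electronic energy with zero-point energy above the reactant at its lowest located minimum at ωB97M-V/def2-TZVP//B3LYP-D3(BJ)/def2-SVP in the gas phase that comes to 35.0 kcal/mol. Going from electronic energy to electronic energy with zero-point energy at B3LYP-D3(BJ)/def2-SVP in the gas phase lowers the barrier, counted from the reactant at its lowest located minimum, by 1.9 kcal/mol.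

B: And the next kind, enthalpy?

A: Here the step has a barrier in enthalpy above the reactant at its lowest located minimum at ωB97M-V/def2-TZVP//B3LYP-D3(BJ)/def2-SVP in the gas phase that comes to 35.0 kcal/mol. Going from electronic energy to enthalpy at B3LYP-D3(BJ)/def2-SVP in the gas phase lowers the barrier, counted from the reactant at its lowest located minimum, by 1.8 kcal/mol.

B: Now free energy.

A: For the same saddle point we have a barrier in free energy (harmonic, 1 atm) above the reactant at its lowest located minimum at ωB97M-V/def2-TZVP//B3LYP-D3(BJ)/def2-SVP in the gas phase that comes to 35.0 kcal/mol. Going from electronic energy to free energy (harmonic, 1 atm) at B3LYP-D3(BJ)/def2-SVP in the gas phase lowers the barrier, counted from the reactant at its lowest located minimum, by 1.8 kcal/mol.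

B: What does the treatment of low modes after Grimme do?

A: It gives each vibration an entropy between that of a harmonic oscillator and that of a free rotor, closer to the rotor the softer the vibration, while zero-point energy and enthalpy stay harmonic. The step then has a barrier in free energy (low modes after Grimme, 1 atm) above the reactant at its lowest located minimum at ωB97M-V/def2-TZVP//B3LYP-D3(BJ)/def2-SVP in the gas phase that comes to 35.0 kcal/mol. Going from electronic energy to free energy (low modes after Grimme, 1 atm) at B3LYP-D3(BJ)/def2-SVP in the gas phase lowers the barrier, counted from the reactant at its lowest located minimum, by 1.9 kcal/mol.

B: And if the standard state changes?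

A: The harmonic treatment yields a barrier in free energy (harmonic, 1 M) above the reactant at its lowest located minimum at ωB97M-V/def2-TZVP//B3LYP-D3(BJ)/def2-SVP in the gas phase that comes to 35.0 kcal/mol. The treatment after Grimme yields a barrier in free energy (low modes after Grimme, 1 M) above the reactant at its lowest located minimum at ωB97M-V/def2-TZVP//B3LYP-D3(BJ)/def2-SVP in the gas phase that comes to 35.0 kcal/mol.

B: One molecule reacts here, so there are no partners to separate. What about the minimum at the reactant end of the path as a starting point?

A: Counted from there, the step has a barrier in electronic energy above the minimum at the reactant end of the path at ωB97M-V/def2-TZVP//B3LYP-D3(BJ)/def2-SVP in the gas phase that comes to 36.9 kcal/mol.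

B: Where does the step lead?

A: The step shows a reaction energy in electronic energy between the minima at the two ends of the path at B3LYP-D3(BJ)/def2-SVP in the gas phase that comes to -3.5 kcal/mol. The calculation finds a reaction energy in electronic energy between the minima at the two ends of the path at ωB97M-V/def2-TZVP//B3LYP-D3(BJ)/def2-SVP in the gas phase that comes to -1.1 kcal/mol.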